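`O=[N+]([O-])c1ccc([Se@@:5]([CH2:6][CH3:4])=[O:1])cc1`

Bonds H4-O1, H4-C4 and C6-Se5 are the ones to be made and broken in `O=[N+]([O-])c1ccc([Se@@:5]([CH2:6][CH3:4])=[O:1])cc1>>[CH2:4]=[CH2:6].O=[N+]([O-])c1ccc([Se:5][OH:1])cc1`.

As drawn, from left to right, this step is a selenoxide syn elimination.

What stands on the left? One molecule, `[CH3:4][CH2:6][Se@@:5](=[O:1])c1ccc([N+](=O)[O-])cc1`. Its selenium, Se5, carries the oxygen O1 by a bond drawn double, an ethyl group through the methylene carbon C6, and a phenyl ring with a nitro group para to selenium. C4 is the methyl carbon of that ethyl group, and H4 is one of its three hydrogens. Se5 is drawn as a stereocentre, and O1 bears no hydrogen.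

How do the reacting atoms connect? The drawn chain runs O1, Se5, C6, C4, H4, with O1 and H4 at its two ends.

What stands on the right? Two molecules. One is ethene, `[CH2:4]=[CH2:6]`, with C4 and C6 as its two carbons. The other is a selenenic acid, `O=[N+]([O-])c1ccc([Se:5][OH:1])cc1`, in which Se5 holds the aryl ring and a single bond to O1, and O1 carries the former H4. No stereocentre is drawn at this selenium.

Which bonds are new, and which are gone? H4 passes from C4 to O1: H4-C4 breaks and H4-O1 forms. C6-Se5 breaks, which frees C6 from selenium. C4-C6 rises to a double bond.

Both levels are run on one set of geometries, from B3LYP-D3(BJ)/def2-SVP; reaction energies are differences between the separate, relaxed molecules of the two sides; electronic energies in the gas phase are used throughout.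

At B3LYP/def2-SVP this step's reaction energy is -1.9 kcal/mol; at B3LYP-D3(BJ)/def2-SVP it is 4.3 kcal/mol; that is a shift of +6.2 kcal/mol; so the reaction energy changes sign with the level.

In this class, with 99 steps counted, the shift has a median of +8.2 kcal/mol, eight of ten from +6.4 kcal/mol to +11.7 kcal/mol; among those counted, this step lies under that span.

With a further step of this class in hand, its reaction energy at B3LYP/def2-SVP plus 8.2 kcal/mol stands for the one at B3LYP-D3(BJ)/def2-SVP, usually to within 3.5 kcal/mol, that span's farthest reach from its median; such a margin covers the move from one level to the other and says nothing of the error left at the second.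

For this step the rule yields -1.9 kcal/mol plus 8.2 kcal/mol, that is 6.3 kcal/mol; the value computed at B3LYP-D3(BJ)/def2-SVP is 4.3 kcal/mol; 2.0 kcal/mol apart, inside the margin; since the margin is the span's longer side, a step beyond the end nearer the median can still lie inside it.

How often such an estimate holds was counted on some computed cases of the class; for further cases it may hold less often.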